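`COC(=O)[C:9]#[N+:4][O-:8].c1coc([CH:5]=[S:1])n1`

The ring where the bonds change: at the transition state the reacting atoms form a ring of five atoms, C9, N4, O8, C5 and S1. The step as drawn is `COC(=O)[C:9]#[N+:4][O-:8].c1coc([CH:5]=[S:1])n1>>COC(=O)[C:9]1=[N:4][O:8][C@H:5](c2ncco2)[S:1]1`. The step drawn here, read from left to right, is a 1,3-dipolar cycloaddition of a nitrile oxide to a thiocarbonyl group.

Reading the structures: C9 carries the ester group and is tied to N4, which is tied to O8. On the other partner, C5 carries the oxazole ring and is double-bonded to S1. Two bonds form, C9-S1 and O8-C5. S1-C5 drops to a single bond, and C9-N4 drops from a triple to a double bond.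

Note to self: this is one saddle point, and it has several correct barriers. What is the number for each kind of energy? From which zero is it counted, and what does that zero do to it? Where does the step end up?

Begin with the bare case. The setting, unless another is named: electronic energy, ωB97M-V/def2-TZVP//B3LYP-D3(BJ)/def2-SVP, the gas phase, with a barrier measured from the separated molecules. Here the saddle point has a barrier of 3.8 kcal/mol in electronic energy above the separated molecules at ωB97M-V/def2-TZVP//B3LYP-D3(BJ)/def2-SVP in the gas phase.

Now the kinds of energy, one at a time. Zero-point energy comes in next, and the saddle point then has a barrier of 4.0 kcal/mol in electronic energy with zero-point energy above the separated molecules at ωB97M-V/def2-TZVP//B3LYP-D3(BJ)/def2-SVP in the gas phase. Enthalpy is the next stop, with a barrier of 3.8 kcal/mol in enthalpy above the separated molecules at ωB97M-V/def2-TZVP//B3LYP-D3(BJ)/def2-SVP in the gas phase. The move to free energy brings a barrier of 16.1 kcal/mol in free energy (harmonic, 1 atm) above the separated molecules at ωB97M-V/def2-TZVP//B3LYP-D3(BJ)/def2-SVP in the gas phase.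

Grimme's treatment of low modes gives each vibration an entropy between that of a harmonic oscillator and that of a free rotor, closer to the rotor the softer the vibration, while zero-point energy and enthalpy stay harmonic. With that treatment the calculation has a barrier of 17.3 kcal/mol in free energy (low modes after Grimme, 1 atm) above the separated molecules at ωB97M-V/def2-TZVP//B3LYP-D3(BJ)/def2-SVP in the gas phase.

The standard state is the last switch. For the harmonic case it brings a barrier of 14.2 kcal/mol in free energy (harmonic, 1 M) above the separated molecules at ωB97M-V/def2-TZVP//B3LYP-D3(BJ)/def2-SVP in the gas phase. For Grimme's low modes it brings a barrier of 15.4 kcal/mol in free energy (low modes after Grimme, 1 M) above the separated molecules at ωB97M-V/def2-TZVP//B3LYP-D3(BJ)/def2-SVP in the gas phase.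

Every barrier so far counts from the separated molecules. The other zero is the complex of the two partners. Counted from there, the saddle point has a barrier of 9.0 kcal/mol in electronic energy above the complex of the two partners at ωB97M-V/def2-TZVP//B3LYP-D3(BJ)/def2-SVP in the gas phase. Its free-energy partner is a barrier of 10.9 kcal/mol in free energy (harmonic, 1 atm) above the complex of the two partners at ωB97M-V/def2-TZVP//B3LYP-D3(BJ)/def2-SVP in the gas phase. With Grimme's low modes, the figure from that zero is a barrier of 9.8 kcal/mol in free energy (low modes after Grimme, 1 atm) above the complex of the two partners at ωB97M-V/def2-TZVP//B3LYP-D3(BJ)/def2-SVP in the gas phase.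

How far apart do the two zeros lie? Counted from the complex of the two partners the barrier in electronic energy at B3LYP-D3(BJ)/def2-SVP in the gas phase is 7.3 kcal/mol higher than counted from the separated molecules. One caution: in a basis of this size each partner borrows the other's basis functions once the two are close, which lowers the complex and the transition state by a few kcal/mol against the separated molecules (basis-set superposition).

Where does the step lead? The step has a reaction energy of -27.2 kcal/mol in electronic energy between the minima at the two ends of the path at B3LYP-D3(BJ)/def2-SVP in the gas phase. The same path has a reaction energy of -39.3 kcal/mol in electronic energy between the minima at the two ends of the path at ωB97M-V/def2-TZVP//B3LYP-D3(BJ)/def2-SVP in the gas phase.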